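`O=C1CC[N+:3](=[CH2:4])[N-:5]1.Clc1cccc([C:8]#[CH:2])c1`

C4-C2 and N5-C8 are the two bonds to make in `O=C1CC[N+:3](=[CH2:4])[N-:5]1.Clc1cccc([C:8]#[CH:2])c1>>O=C1CC[N:3]2[CH2:4][CH:2]=[C:8](c3cccc(Cl)c3)[N:5]12`; C4-N3 drops to a single bond and C2-C8 drops to a double bond. As drawn, from left to right, this step is a 1,3-dipolar cycloaddition of an azomethine imine to an alkyne. Now the partners, for my own reference. The azomethine imine is a five-membered ring of a carbonyl carbon, two methylene carbons, N3 and N5. N5 is bonded to the carbonyl carbon and to N3, which makes it an amide-type nitrogen; it carries the formal negative charge and has no hydrogen on it. N3 carries the formal positive charge and an exocyclic double bond to C4. C4 is a methylene end with two hydrogens and no substituent. The alkyne is terminal: C2 bears one hydrogen, and C8 bears a benzene ring with a chlorine meta to the alkyne. Of the two ways to pair the ends, the drawn one joins C2 to C4 and C8 to N5. What's new in the product is a second five-membered ring, built from N3, C4, C2, C8 and N5, fused to the carbonyl ring through the nitrogen-nitrogen bond. The formal charges are gone. C4 is now a methylene between N3 and C2, C2 is a vinylic carbon with its one hydrogen, and C8 bears N5 and the aryl group on the new ring's double bond. Electronic energies in the gas phase, barriers from the separated molecules; both levels on geometries from B3LYP-D3(BJ)/def2-SVP. +5.8 kcal/mol: by so much this step's barrier moves from B3LYP-D3(BJ)/def2-SVP, 3.0 kcal/mol, to ωB97M-V/def2-TZVP, 8.8 kcal/mol. In its class the 392 steps computed alike have a median move of +5.2 kcal/mol; between +4.0 kcal/mol and +6.7 kcal/mol fall eight of ten moves: this step lies inside that span. What carries over to a next step computed alike is the barrier at B3LYP-D3(BJ)/def2-SVP plus the class's median, with an allowance of 1.5 kcal/mol, as an estimate of the barrier at ωB97M-V/def2-TZVP: among the steps counted the allowance covered eight of ten or more. Left as they are, this step's two barriers are 5.8 kcal/mol apart; counting the median in, the sum is 8.2 kcal/mol, the distance 0.6 kcal/mol: within the allowance. This step is itself among the 392 steps counted.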